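Look first at what sits on the reacting atoms in `[CH2:3]=[N+:4]=[N-:7].C[C:6]#[C:9]c1ccco1>>C[C:6]1=[C:9](c2ccco2)[N:7]=[N:4][CH2:3]1`. On the alkyne, C6 carries a methyl group and C9 carries a furan ring. On the other partner, C3 is a methylene end joined to N4, and N7 is the terminal nitrogen, bonded to N4. What has to happen? You can read it off the drawing: C3-C6 forms, N7-C9 forms, and a ring of five atoms closes. C3-N4 drops to a single bond, and C6-C9 drops from a triple to a double bond. The step drawn here, read from left to right, is a 1,3-dipolar cycloaddition of a diazo compound to an alkyne.

So how hard should this step be? The forecaster judged that an alkyne with no strong activating group would be a poor partner for the diazo compound. It expected both substituents to resist the forming bonds. It also expected the furan ring to give up some conjugation as the alkyne bent, at a cost to the barrier. And the energy of the whole step? The forecaster reasoned that two new single bonds would replace one pi bond of the alkyne and one pi component of the diazo unit. It thought that the conjugated ring double bond bearing the furan would add to the gain.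

Now you need a convention before any number. The setting, unless another is named: electronic energy, ωB97M-V/def2-TZVP//B3LYP-D3(BJ)/def2-SVP, the gas phase, with a barrier measured from the separated molecules. How high is the climb? The calculation arrives at an 18.5 kcal/mol barrier in electronic energy above the separated molecules at ωB97M-V/def2-TZVP//B3LYP-D3(BJ)/def2-SVP in the gas phase. The blind forecast of 21.0 kcal/mol for the barrier in electronic energy above the separated molecules at ωB97M-V/def2-TZVP//B3LYP-D3(BJ)/def2-SVP in the gas phase lies 2.5 kcal/mol over the calculated value.

What happens if you keep the geometries and change the method? One set of structures, the saddle point and the minima on both sides as optimised at B3LYP-D3(BJ)/def2-SVP, gives a barrier in electronic energy above the separated molecules in the gas phase of 15.3 kcal/mol at B3LYP-D3(BJ)/def2-SVP, 18.0 kcal/mol at M06-2X/6-311+G(d,p), 14.5 kcal/mol at PBE0-D3(BJ)/def2-SVP, 19.1 kcal/mol at ωB97X-D/6-311+G(d,p) and 18.5 kcal/mol at ωB97M-V/def2-TZVP. Take the comparisons one at a time. Set against B3LYP-D3(BJ)/def2-SVP, M06-2X/6-311+G(d,p)//B3LYP-D3(BJ)/def2-SVP raises the barrier, counted from the separated molecules, by 2.7 kcal/mol; both barriers are in electronic energy in the gas phase. In the same way, set against B3LYP-D3(BJ)/def2-SVP, ωB97X-D/6-311+G(d,p)//B3LYP-D3(BJ)/def2-SVP raises the barrier, counted from the separated molecules, by 3.8 kcal/mol; both barriers are in electronic energy in the gas phase. The third case runs like this: set against B3LYP-D3(BJ)/def2-SVP, PBE0-D3(BJ)/def2-SVP//B3LYP-D3(BJ)/def2-SVP moves the barrier, counted from the separated molecules, by 0.8 kcal/mol: the two values count as about the same; both barriers are in electronic energy in the gas phase.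

Where does the step lead you? The path ends with a reaction energy of -51.5 kcal/mol in electronic energy between the minima at the two ends of the path at ωB97M-V/def2-TZVP//B3LYP-D3(BJ)/def2-SVP in the gas phase. The geometry's own method has a reaction energy of -47.1 kcal/mol in electronic energy between the minima at the two ends of the path at B3LYP-D3(BJ)/def2-SVP in the gas phase. The step also carries a reaction energy of -57.4 kcal/mol in electronic energy between the separate, relaxed molecules of the two sides at ωB97M-V/def2-TZVP//B3LYP-D3(BJ)/def2-SVP in the gas phase. The blind forecast of -44.0 kcal/mol for the reaction energy in electronic energy between the separate, relaxed molecules of the two sides at ωB97M-V/def2-TZVP//B3LYP-D3(BJ)/def2-SVP in the gas phase lies 13.4 kcal/mol over the calculated value.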